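What sits on the reacting atoms? The step as drawn is `CC(=O)N[c:4]1o[cH:8][cH:7][cH:1]1.FC(F)[CH:9]=[O:3]>>CC(=O)N[C@@:4]12O[C@@H:8]([CH:7]=[CH:1]1)[C@H:9](C(F)F)[O:3]2`. C4 carries the acetamido nitrogen and is bonded to the ring oxygen. C8, the other carbon on that oxygen, carries a hydrogen. C9 carries a hydrogen and the difluoromethyl group, and O3 is its carbonyl oxygen.

The step drawn here, read from left to right, is a hetero-Diels-Alder reaction of a diene with a heterodienophile.

Which bonds have to change? C8-C9 forms, and C4-O3 forms. C9-O3 drops to a single bond, C8-C7 drops to a single bond, C1-C4 drops to a single bond, and C7-C1 rises to a double bond. The transition state in the calculation is exo, with the reacting atoms in a ring of six atoms.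

How high should the climb be? The forecaster reasoned that the acetamido group would enrich C8 in electrons. It thought the difluoromethyl group would make the carbonyl a better acceptor. It also reasoned that giving up the ring's pi system should raise the barrier above that of an open-chain diene. For the balance of the step, the forecaster reasoned that two new sigma bonds would offset the two lost pi systems. It expected some added stabilisation at C4, which would then bear nitrogen and two oxygens. It expected the product to end below the separated molecules.

Before a number can mean anything, its reference has to be named: unless the sentence names something else, read every energy as electronic energy at ωB97M-V/def2-TZVP on geometries from B3LYP-D3(BJ)/def2-SVP in the gas phase and every barrier as measured from the separated molecules. The saddle point stands at an 11.0 kcal/mol barrier in electronic energy above the separated molecules at ωB97M-V/def2-TZVP//B3LYP-D3(BJ)/def2-SVP in the gas phase. Concerning that height, the blind forecast of 18.5 kcal/mol for the barrier in electronic energy above the separated molecules at ωB97M-V/def2-TZVP//B3LYP-D3(BJ)/def2-SVP in the gas phase lies 7.5 kcal/mol over the calculated value.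

What happens once the molecules vibrate? Counting zero-point energy, the calculation arrives at a 12.7 kcal/mol barrier in electronic energy with zero-point energy above the separated molecules at ωB97M-V/def2-TZVP//B3LYP-D3(BJ)/def2-SVP in the gas phase. Enthalpy brings an 11.8 kcal/mol barrier in enthalpy above the separated molecules at ωB97M-V/def2-TZVP//B3LYP-D3(BJ)/def2-SVP in the gas phase.

The free energy of activation is the free energy of the saddle point minus that of the separated molecules, the quantity that enters the rate of the step. Its first value is a 26.7 kcal/mol barrier in free energy (harmonic, 1 atm) above the separated molecules at ωB97M-V/def2-TZVP//B3LYP-D3(BJ)/def2-SVP in the gas phase. Does the handling of the low modes matter? Treating them by Grimme's scheme yields a 27.0 kcal/mol barrier in free energy (low modes after Grimme, 1 atm) above the separated molecules at ωB97M-V/def2-TZVP//B3LYP-D3(BJ)/def2-SVP in the gas phase. And the standard state? The harmonic treatment then comes to a 24.8 kcal/mol barrier in free energy (harmonic, 1 M) above the separated molecules at ωB97M-V/def2-TZVP//B3LYP-D3(BJ)/def2-SVP in the gas phase. With Grimme's low modes, the figure is a 25.1 kcal/mol barrier in free energy (low modes after Grimme, 1 M) above the separated molecules at ωB97M-V/def2-TZVP//B3LYP-D3(BJ)/def2-SVP in the gas phase.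

Does the height depend on the level of theory? On the geometries optimised at B3LYP-D3(BJ)/def2-SVP, the saddle point's and those of the minima on both sides, the barrier in electronic energy above the separated molecules in the gas phase comes to 8.7 kcal/mol at B3LYP-D3(BJ)/def2-SVP, 7.6 kcal/mol at B3LYP-D3(BJ)/6-31G(d), 8.2 kcal/mol at PBE0-D3(BJ)/def2-TZVP and 11.0 kcal/mol at ωB97M-V/def2-TZVP. How far does each of two other levels stand from the level of the geometries? In electronic energy in the gas phase, the change from B3LYP-D3(BJ)/def2-SVP to B3LYP-D3(BJ)/6-31G(d)//B3LYP-D3(BJ)/def2-SVP lowers the barrier, counted from the separated molecules, by 1.1 kcal/mol. In electronic energy in the gas phase, the change from B3LYP-D3(BJ)/def2-SVP to PBE0-D3(BJ)/def2-TZVP//B3LYP-D3(BJ)/def2-SVP moves the barrier, counted from the separated molecules, by 0.5 kcal/mol: the two values count as about the same.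

Where does the step lead? The two sides show a reaction energy that comes to -8.9 kcal/mol in electronic energy between the separate, relaxed molecules of the two sides at ωB97M-V/def2-TZVP//B3LYP-D3(BJ)/def2-SVP in the gas phase. The blind forecast of -9.0 kcal/mol for the reaction energy in electronic energy between the separate, relaxed molecules of the two sides at ωB97M-V/def2-TZVP//B3LYP-D3(BJ)/def2-SVP in the gas phase lies 0.1 kcal/mol under the calculated value and counts as a hit. The path ends show a reaction energy that comes to -3.5 kcal/mol in electronic energy between the minima at the two ends of the path at ωB97M-V/def2-TZVP//B3LYP-D3(BJ)/def2-SVP in the gas phase. The geometry level has a reaction energy that comes to 3.3 kcal/mol in electronic energy between the minima at the two ends of the path at B3LYP-D3(BJ)/def2-SVP in the gas phase.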